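The bonds to account for in `CC(C)(c1cccc(Cl)c1)[C:8]#[CH:3].Cl[B:5](Cl)[Cl:7]>>CC(C)(c1cccc(Cl)c1)/[C:8](=[CH:3]/[Cl:7])[B:5](Cl)Cl` are C8-B5 and C3-Cl7, which form, and B5-Cl7, which breaks. As drawn, from left to right, this step is a haloboration of an alkyne, boron and the halogen adding to one side over four centres. The alkyne `[CH:3]#[C:8]C(C)(C)c1cccc(Cl)c1` is terminal: C3 carries one hydrogen, and C8 carries a carbon that bears two methyl groups and an aryl ring. That ring is a benzene ring with a chlorine atom meta to the point of attachment. The other reactant, `Cl[B:5](Cl)[Cl:7]`, is boron trichloride, in which B5 holds three chlorine atoms; Cl7 is one of these, and all three are equivalent as drawn. Boron ends up on the internal alkyne carbon C8, next to the carbon with the two methyl groups, and Cl7 passes to the terminal carbon C3, beside its hydrogen. The product `CC(C)(/[C:8](=[CH:3]/[Cl:7])[B:5](Cl)Cl)c1cccc(Cl)c1` is a trisubstituted alkene, with C8-C3 drawn as a triple bond in the alkyne and as a double bond here. B5 in the product again has three substituents, C8 and two chlorine atoms, with a carbon in the position that Cl7 held. Across the double bond, Cl7 is drawn cis to B5, and the hydrogen on C3 is drawn cis to the carbon with the two methyl groups. Each barrier stands above the separated molecules; every barrier here is an electronic energy at B3LYP-D3(BJ)/def2-SVP; the structures are the gas-phase ones throughout, and a solvent model is laid on them in single-point calculations. This step's barrier is 13.9 kcal/mol in the gas phase and 11.7 kcal/mol in a conductor-like polarizable continuum model of toluene, a shift of -2.2 kcal/mol with the change of medium. Taking the 87 counted steps of the class together, the median shift of the barrier is -1.9 kcal/mol; eight of ten lie between -3.0 kcal/mol and -0.9 kcal/mol; this step belongs to those counted and lies within that span. For a further step that belongs to this class, the class's rule gives that step's barrier in the conductor-like model of toluene as the one in the gas phase less 1.9 kcal/mol, in most cases within 1.1 kcal/mol, the farthest that the span runs from its median; the margin tells how well the one medium's barrier can stand in for the other's, nothing on the continuum model's accuracy; the margin of this class is larger than half of its median shift (1.1 kcal/mol against 1.9 kcal/mol): in eight of ten counted steps the barrier shifts the same way, by -3.0 kcal/mol at one end and -0.9 kcal/mol at the other, so the class gives the direction and not the size. This step's barrier by the rule is 13.9 kcal/mol less 1.9 kcal/mol, which is 12.0 kcal/mol, beside 11.7 kcal/mol computed in the conductor-like model of toluene; the two lie 0.3 kcal/mol apart, inside the margin; without the 1.9 kcal/mol of the rule the gap is 2.2 kcal/mol.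

How often such an estimate holds was counted on some computed cases of the class; for further cases it may hold less often.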